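`c1cc(-c2c[cH:5][cH:6][cH:7][c:1]2[O:10][CH2:8][CH:11]=[CH2:4])co1`

Start with what the drawing gives. O10 sits on the ring carbon C1 and carries an allyl chain: C8 is the methylene carbon on the oxygen, C11 the middle carbon, and C4 the terminal alkene carbon. C1 has two ring neighbours. One of them bears a furan ring, joined through a furan carbon; the other, C7, carries a hydrogen. From C7 the benzene ring continues through C6 and C5, each with its hydrogen. The step as drawn is `c1cc(-c2c[cH:5][cH:6][cH:7][c:1]2[O:10][CH2:8][CH:11]=[CH2:4])co1>>C1=C(c2ccoc2)[C:1](=[O:10])[C@H:7]([CH2:4][CH:11]=[CH2:8])[CH:6]=[CH:5]1`. The step drawn here, read from left to right, is a Claisen-type [3,3]-sigmatropic rearrangement of an allyl vinyl or allyl aryl ether, sulfide or amine.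

Now hold the two sides against each other. C7-C4 forms and O10-C8 breaks, so the chain is joined to the ring through its other end. C1-O10 rises to a double bond, which gives a ketone carbonyl at C1. C8-C11 rises to a double bond and C11-C4 drops to a single bond, which moves the alkene of the chain to its new end. In the ring, C7-C1 and C7-C6 drop to single bonds and C6-C5 rises to a double bond. C7 now holds a hydrogen and the allyl chain, and the benzene ring has become a cyclohexadienone with the furan ring still next to the carbonyl.

Time to put numbers on it. Unless the sentence names something else, read every energy as electronic energy at B3LYP-D3(BJ)/def2-SVP in the gas phase and every barrier as measured from the minimum at the reactant end of the path. The bond orders are of Wiberg's kind, in the IAO basis. The two bonds to read are C7-C4 and O10-C8. In the calculation, 24% of the way along the stretch of the path in which the bonds change, the electronic energy at B3LYP-D3(BJ)/def2-SVP in the gas phase lies 26.5 kcal/mol above the minimum at the reactant end of the path; C7-C4 measures 2.62 Å (bond order 0.08), O10-C8 measures 1.86 Å (0.60).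

Where on this stretch does the transition state lie? The transition state lies at 55% of the stretch of the path in which the bonds change. How much of the bond change is done there? The two forming and breaking bonds have made 55% of their change in bond order at the transition state, on average: by that measure (under 40% early, over 60% late) it is central; where it lies on the way, in per cent of the stretch, is another measure. At that saddle point, C1, O10, C8, C11, C4 and C7 form a ring of six atoms in the boat form.

How high is it? The calculation finds a barrier of 33.7 kcal/mol in electronic energy above the minimum at the reactant end of the path at B3LYP-D3(BJ)/def2-SVP in the gas phase. Beside it stands a barrier of 41.6 kcal/mol in electronic energy above the minimum at the reactant end of the path at ωB97M-V/def2-TZVP//B3LYP-D3(BJ)/def2-SVP in the gas phase.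

Do C7-C4 and O10-C8 change together, or one after the other? Along the path C7-C4 lags behind O10-C8. Bond by bond, O10-C8 has made half of its change by 33% of the stretch of the path in which the bonds change, and C7-C4 has made half of its change by 67% of that stretch.

What do C7-C4 and O10-C8 look like toward the close of the stretch? 97% of the way along the stretch of the path in which the bonds change, the electronic energy at B3LYP-D3(BJ)/def2-SVP in the gas phase lies 20.8 kcal/mol above the minimum at the reactant end of the path; C7-C4 measures 1.71 Å (bond order 0.84), O10-C8 measures 2.60 Å (0.02). The path goes on beyond the point at 97% of that stretch: the energy there is still 11.6 kcal/mol above the minimum at the product end of the path. The drawn step has a reaction energy that comes to 9.2 kcal/mol in electronic energy between the minima at the two ends of the path at B3LYP-D3(BJ)/def2-SVP in the gas phase.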